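In `O=[C:5]=[CH2:7].ClC=[C:2]=[O:9]>>O=[C:5]1[CH2:7]/[C:2](=C\Cl)[O:9]1`, the bonds to be made are C7-C2 and C5-O9; none has to be broken outright, and C7-C5 and C2-O9 each drop to a single bond. The step drawn here, read from left to right, is a [2+2] cycloaddition of two ketenes to a 4-alkylidene beta-lactone (the diketene type).

One molecule is ketene, `[CH2:7]=[C:5]=O`. In it C5 stands between C7 and an unlabelled oxygen, with a double bond to each, and C7 is a methylene end bearing two hydrogens. The other molecule is chloroketene, `[O:9]=[C:2]=CCl`. In it C2 stands between O9 and an unlabelled carbon, again with a double bond to each, and that unlabelled carbon bears the chlorine and one hydrogen.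

The two molecules react through double bonds of different kinds: the carbon-carbon double bond C7-C5 of ketene and the carbon-oxygen double bond C2-O9 of chloroketene. The methylene end C7 bonds to C2, and O9 bonds to C5. Neither C5 nor C2 bears a hydrogen, and the chlorine stands on none of the four reacting atoms, one carbon away from C2. The double bond from C5 to its unlabelled oxygen and the double bond from C2 to its unlabelled carbon are drawn on both sides of the reaction.

In the product, `O=[C:5]1[CH2:7]/[C:2](=C\Cl)[O:9]1`, the new bonds C7-C2 and C5-O9 close a four-membered ring of C5, C7, C2 and O9. C5 is now a ring carbonyl carbon, and C2 bears the exocyclic double bond, drawn with the chlorine on the same side of it as C7.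

Electronic energies in the gas phase, barriers from the separated molecules; both levels on geometries from B3LYP-D3(BJ)/def2-SVP. From B3LYP/def2-SVP to B3LYP-D3(BJ)/def2-SVP this step's barrier goes from 17.1 kcal/mol to 12.7 kcal/mol: by -4.4 kcal/mol. Over 266 steps of the class, computed alike, that change has a median of -6.1 kcal/mol; its middle eight tenths run from -7.6 kcal/mol to -4.8 kcal/mol: this step lies over the upper end of that span. A next step of this class computed alike: its barrier at B3LYP/def2-SVP plus the class's median, give or take 1.5 kcal/mol, is what to expect at B3LYP-D3(BJ)/def2-SVP: it held in eight of ten or more of these steps. For this step the sum is 11.0 kcal/mol and the barrier at B3LYP-D3(BJ)/def2-SVP 12.7 kcal/mol: 1.7 kcal/mol apart, outside the allowance.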